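`[CH:3]#[N+:1][S-:4].CS[CH:8]=[CH2:6]>>CS[C@H:8]1[CH:3]=[N:1][S:4][CH2:6]1`

`O=[N+]([O-])c1cccc([C:3]#[N+:1][S-:4])c1.CS[CH:8]=[CH2:6]>>CS[C@H:8]1[C:3](c2cccc([N+](=O)[O-])c2)=[N:1][S:4][CH2:6]1`

One class holds both reactions shown: taken from left to right as drawn, either one is a 1,3-dipolar cycloaddition of a nitrile sulfide to an alkene.

One thing separates the two starting nitrile sulfides: C3 carries a hydrogen atom in the hydrogen member and a 3-nitrophenyl ring in the 3-nitrophenyl member. On the left-hand side of each reaction stand two separate molecules. One is the nitrile sulfide, a chain of C3, N1 and S4 with a positive charge drawn on N1 and a negative charge on S4. The other is the alkene, with C8 and C6 joined by a double bond and a methylthio group on C8. On the right-hand side stands one neutral molecule, a five-membered ring that runs C3, N1, S4, C6, C8 and closes on C3. In both reactions the right-hand side has two bonds that the left-hand side lacks: C3-C8 and S4-C6. No bond between the labelled atoms is gone outright: C3-N1 is drawn triple on the left and double on the right, and C8-C6 drops to a single bond. The formal charges on N1 and S4 are gone as well. The changed group sits directly on C3, one of the atoms whose bonds change, on both sides: on the left at the carbon end of the nitrile sulfide, on the right at the ring carbon double-bonded to N1. Its nitro group stands further off, meta to the aryl carbon bonded to C3.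

Lower means further towards the negative; at 1.0 kcal/mol or less apart, two reaction energies are too close to call; the reaction energies compared are electronic ones, for the gas phase; reactants and products keep the structures optimised at B3LYP-D3(BJ)/def2-SVP, at whichever level their energy is computed; both reaction energies are defined alike: the difference between the separate, relaxed molecules of the two sides, with the left-hand side subtracted. The hydrogen member has a reaction energy of -47.5 kcal/mol at M06-2X/def2-TZVP, the 3-nitrophenyl member one of -47.3 kcal/mol: too close to call, the difference being 0.2 kcal/mol. For the reaction energy at ωB97M-V/def2-TZVP the calculation returns -52.3 kcal/mol for the hydrogen member and -53.6 kcal/mol for the 3-nitrophenyl member; the 3-nitrophenyl member's reaction energy is the lower of the two, by 1.3 kcal/mol. Subtracting the hydrogen member's reaction energy from the 3-nitrophenyl member's gives the energy of a formal exchange: the 3-nitrophenyl member's reaction forwards, the hydrogen member's backwards. The shifts from M06-2X/def2-TZVP to ωB97M-V/def2-TZVP are -4.8 kcal/mol (the hydrogen member) and -6.3 kcal/mol (the 3-nitrophenyl member); that takes the difference from +0.2 kcal/mol to -1.3 kcal/mol: a change of 1.5 kcal/mol. From 621 reactions of this class 1,131 pairs were formed and counted: this change of level shifts a reaction energy by 6.0 kcal/mol and the difference within a pair by 0.4 kcal/mol, median sizes; in eight pairs out of ten the difference changes by at most 0.8 kcal/mol; 890 pairs can be ranked at M06-2X/def2-TZVP, and at ωB97M-V/def2-TZVP the ranking is unchanged in 823, reversed in none and lost, as too close, in 67; this pair is one of the pairs counted for the class. Given a further pair from this class, carry the difference at M06-2X/def2-TZVP over unchanged; eight times out of ten the difference at ωB97M-V/def2-TZVP lies within 0.8 kcal/mol of that; of the 890 ranked pairs the ranking survives in 823; a difference changes by 0.4 kcal/mol in the median, a reaction energy on its own shifts by 6.0 kcal/mol: at least twice as much; whether either level is right in itself, these counts do not say. This pair's own difference changes by 1.5 kcal/mol between the two settings, outside the rule's 0.8 kcal/mol; no ranking can be given at M06-2X/def2-TZVP; at ωB97M-V/def2-TZVP the 3-nitrophenyl member is the lower.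

How often such an estimate holds was counted on some computed cases of the class; for further cases it may hold less often.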